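In `O=C[C:6](/[CH:1]=[CH:2]\[CH:7]=[CH2:5])=[O:9]>>O=C[C:6]1=[CH:1][CH:2]=[CH:7][CH2:5][O:9]1`, which bonds have to be made and broken, C5-O9 and what else?

As drawn, from left to right, this step is a 6 pi electrocyclic ring closure.

Let us take it bond by bond. C5-O9 is the one new bond, and it closes the ring. No pair of bonded atoms comes apart completely; the remaining changes are changes between double and single bonds. C5-C7 drops to a single bond, C2-C1 drops to a single bond, and C6-O9 drops to a single bond. C7-C2 rises to a double bond, and C1-C6 rises to a double bond.

The molecule on the left is an open chain that runs from the terminal methylene carbon C5 to the ketone oxygen O9, with double and single bonds alternating along it. C6 and C7 stand cis across C2-C1. The molecule on the right is a six-membered ring with one oxygen, O9, and two carbon-carbon double bonds. C5 bears two hydrogens on both sides of the arrow. A formyl group sits on C6, which is the ketone carbon on the left and a ring carbon on the right.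

Both reaction energies are differences between the reactant and the product, each at its lowest located minimum, product side less reactant side; a single level serves throughout, B3LYP-D3(BJ)/def2-SVP in the gas phase, for geometries and harmonic frequencies too; the class is one in which one molecule becomes another. In electronic energy the reaction energy is -3.6 kcal/mol, with zero-point energy -1.9 kcal/mol: this step's correction comes to +1.7 kcal/mol. With the count of molecules unchanged no vibration is won from free motion or lost to it; each vibration holds zero-point energy even at absolute zero, and the correction comes from how stiff the vibrations are on either side. For the 14,077 computed steps of whatever class in which one molecule becomes another, the largest with 26 non-hydrogen atoms, the median of the corrections is 0.0 kcal/mol and four in five fall between -0.9 kcal/mol and +1.8 kcal/mol; where no class is known, nothing is added to the electronic reaction energy; keep a margin of 1.8 kcal/mol. For the 178 steps counted in this class alone the correction has a median of +1.9 kcal/mol and spans +1.6 kcal/mol to +2.1 kcal/mol in four cases of five; the step told here stands inside that range. The finer rule puts the reaction energy with zero-point energy of a further step of the class at its electronic reaction energy plus 1.9 kcal/mol, margin 0.3 kcal/mol (how far that range reaches from its median); it is the correction's spread that the margin measures: how accurate the reaction energy is at this level is another matter. Here the rule by the count of molecules leaves -3.6 kcal/mol as it stands, and the calculation gives -1.9 kcal/mol: a gap of 1.7 kcal/mol, inside that rule's margin of 1.8 kcal/mol. With the class known, -3.6 kcal/mol plus 1.9 kcal/mol comes to -1.7 kcal/mol, which leaves 0.2 kcal/mol to the computed -1.9 kcal/mol, inside the class's margin of 0.3 kcal/mol; the nearer estimate is the class's.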